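`Br[c:5]1[cH:3][cH:7]o[cH:2]1.O=[N+]([O-])[CH:6]=[CH2:1]`

Two bonds have to be made here, C7-C6 and C2-C1, and nothing is broken outright. The partners are the bromofuran `Br[c:5]1[cH:3][cH:7]o[cH:2]1` and nitroethene `O=[N+]([O-])[CH:6]=[CH2:1]`. C7 and C2 are the two ring carbons next to the furan oxygen; C6 carries the nitro group and C1 is the methylene end of the alkene. In the product `O=[N+]([O-])[C@@H:6]1[C@H:7]2O[C@H:2]([C:5](Br)=[CH:3]2)[CH2:1]1` the drawn structures show the rest of the bookkeeping. C7-C3 drops to a single bond. C5-C2 drops to a single bond. C6-C1 drops to a single bond. C3-C5, whose C5 bears the bromine, rises to a double bond. The oxygen ends up as a bridge between C7 and C2.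

What does the saddle point look like? The reacting atoms form a ring of six atoms there, and the approach is endo. The saddle point and the minima on both sides were optimised at B3LYP-D3(BJ)/def2-SVP in the gas phase; the other levels are single points on those structures.

A sceptic now has to ask what a barrier for this step means before quoting one. How high is it at the level that found the structures? What does each other level give on those same structures? How large is each difference, and in which direction?

An energy needs its convention, stated once: what follows is electronic energy at B3LYP-D3(BJ)/def2-SVP in the gas phase wherever nothing else is named, with each barrier counted from the separated molecules.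

On the height of the barrier, keeping the structures of the saddle point and of the minima on both sides as B3LYP-D3(BJ)/def2-SVP gave them, the barrier in electronic energy above the separated molecules in the gas phase is 9.5 kcal/mol at B3LYP-D3(BJ)/def2-SVP, 8.7 kcal/mol at B3LYP-D3(BJ)/6-31G(d), 13.0 kcal/mol at B3LYP-D3(BJ)/def2-TZVP and 13.5 kcal/mol at M06-2X/def2-TZVP.

The next thing to know is what the product side is worth. At the level of the geometries the calculation finds a -15.5 kcal/mol reaction energy in electronic energy between the separate, relaxed molecules of the two sides at B3LYP-D3(BJ)/def2-SVP in the gas phase. With the second basis set comes a -17.3 kcal/mol reaction energy in electronic energy between the separate, relaxed molecules of the two sides at B3LYP-D3(BJ)/6-31G(d)//B3LYP-D3(BJ)/def2-SVP in the gas phase. The third level yields a -10.6 kcal/mol reaction energy in electronic energy between the separate, relaxed molecules of the two sides at B3LYP-D3(BJ)/def2-TZVP//B3LYP-D3(BJ)/def2-SVP in the gas phase. The fourth level has a -16.0 kcal/mol reaction energy in electronic energy between the separate, relaxed molecules of the two sides at M06-2X/def2-TZVP//B3LYP-D3(BJ)/def2-SVP in the gas phase.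

That leaves the differences in the barrier against the level of the geometries, taken in the same order of levels. In electronic energy in the gas phase, the change from B3LYP-D3(BJ)/def2-SVP to B3LYP-D3(BJ)/6-31G(d)//B3LYP-D3(BJ)/def2-SVP moves the barrier, counted from the separated molecules, by 0.8 kcal/mol, which counts as about the same. In electronic energy in the gas phase, the change from B3LYP-D3(BJ)/def2-SVP to B3LYP-D3(BJ)/def2-TZVP//B3LYP-D3(BJ)/def2-SVP raises the barrier, counted from the separated molecules, by 3.5 kcal/mol. In electronic energy in the gas phase, the change from B3LYP-D3(BJ)/def2-SVP to M06-2X/def2-TZVP//B3LYP-D3(BJ)/def2-SVP raises the barrier, counted from the separated molecules, by 4.0 kcal/mol.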